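`FC(F)c1cccc[n:6]1.Clc1ccc([C:8](=[O:5])[O:9][OH:7])cc1`

The bonds to make are N6-O7 and H7-O5, the bonds to break are O7-H7 and O7-O9, and the step on our board carries the heavy-atom labels, H7 being the hydrogen that starts on O7: `FC(F)c1cccc[n:6]1.Clc1ccc([C:8](=[O:5])[O:9][OH:7])cc1>>FC(F)c1cccc[n+:6]1[O-:7].Clc1ccc([C:8]([OH:5])=[O:9])cc1`. Reading across, we see O7 leave O9 and end up on N6, while H7 leaves O7 and ends up on O5. In the peracid part, C8-O5 drops to a single bond and O9-C8 rises to a double bond. The six-membered ring of the pyridine carries the difluoromethyl group on the carbon next to N6, and the chlorine stands on the benzene ring of the peracid. The step drawn here, read from left to right, is an oxidation of a pyridine at nitrogen to its N-oxide by a peracid.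

The drawing leaves the energies open. How high is the saddle point? How far does that height differ from level to level? What separates the two sides of the step?

The saddle point and the minima on both sides were optimised at B3LYP-D3(BJ)/def2-SVP, in gas phase, and the other two levels we take up are single points on those geometries. Barriers are counted from the separated molecules; unless something else is named they are given in electronic energy, in the gas phase, at B3LYP-D3(BJ)/def2-SVP. We start with the geometry's own level. The calculation gives a barrier of 11.5 kcal/mol in electronic energy above the separated molecules at B3LYP-D3(BJ)/def2-SVP in the gas phase. The step as a whole comes with a reaction energy of -26.1 kcal/mol in electronic energy between the separate, relaxed molecules of the two sides at B3LYP-D3(BJ)/def2-SVP in the gas phase.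

Now we keep those geometries and turn to B3LYP/6-31G(d). Here we have a barrier of 14.3 kcal/mol in electronic energy above the separated molecules at B3LYP/6-31G(d)//B3LYP-D3(BJ)/def2-SVP in the gas phase. For the two sides of the step, we find a reaction energy of -22.4 kcal/mol in electronic energy between the separate, relaxed molecules of the two sides at B3LYP/6-31G(d)//B3LYP-D3(BJ)/def2-SVP in the gas phase. Set against B3LYP-D3(BJ)/def2-SVP, B3LYP/6-31G(d)//B3LYP-D3(BJ)/def2-SVP raises the barrier, counted from the separated molecules, by 2.8 kcal/mol, both in electronic energy in the gas phase.

The next name on our board is M06-2X/6-311+G(d,p). This single point yields a barrier of 24.2 kcal/mol in electronic energy above the separated molecules at M06-2X/6-311+G(d,p)//B3LYP-D3(BJ)/def2-SVP in the gas phase. The two sides of the step now stand at a reaction energy of -23.9 kcal/mol in electronic energy between the separate, relaxed molecules of the two sides at M06-2X/6-311+G(d,p)//B3LYP-D3(BJ)/def2-SVP in the gas phase. Set against B3LYP-D3(BJ)/def2-SVP, M06-2X/6-311+G(d,p)//B3LYP-D3(BJ)/def2-SVP raises the barrier, counted from the separated molecules, by 12.7 kcal/mol, both in electronic energy in the gas phase.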